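`[H]/N=[C:1](/N)[CH2:4][O:8][C:7](C)=O`

Ring of four atoms: C1, C4, O8 and C7, and all the bond changes in `[H]/N=[C:1](/N)[CH2:4][O:8][C:7](C)=O>>[O:8]=[CH2:4].[H]/N=[C:1](/N)[C:7](C)=O` happen among them. Reading the left side: C1 carries two nitrogens, one doubly bonded and bearing a hydrogen, the other an amino nitrogen. C1 is also joined to the methylene carbon C4. C4 is joined to O8, and O8 is the ester oxygen bound to C7, the carbonyl carbon of the acetyl group. So the chain runs C1, C4, O8, C7, and a bond between C7 and C1 closes the ring. Reading the right side: C4 and O8 stand apart as formaldehyde, and the acetyl carbon C7 is bonded directly to C1, which has kept both nitrogens.

Bookkeeping. C7-C1 forms. C4-C1 and C7-O8 break, so two bonds are lost and one is made. C4-O8 rises to a double bond. The acetyl group has moved from O8 to C1, and one molecule has become two. Neither nitrogen changes its bonds, the methyl group of the acetyl stays as it is, and the carbonyl oxygen on C7 is drawn with its double bond on both sides. Neither side carries a formal charge.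

Open points for the walk along the path. How high is the barrier? Where on the path does the transition state lie? Do the bonds change together or one after the other? Reminder to self: I read only a few points of the path here, one at a time, with the energy and the three bonds at each.

Conventions for everything below: the level is B3LYP-D3(BJ)/def2-SVP in the gas phase and the energies are given in electronic energy, unless something else is named; a barrier is counted from the minimum at the reactant end of the path. Also, the charges are IAO charges and the bond orders are of Wiberg's kind, in the IAO basis.

The distances to keep an eye on are the gap C7-C1 and the two drawn bonds C4-C1 and C7-O8. 1% into the stretch of the path in which the bonds change, the electronic energy at B3LYP-D3(BJ)/def2-SVP in the gas phase stands at 25.7 kcal/mol above the minimum at the reactant end of the path; C7-C1 is 2.45 Å long (bond order 0.01), C4-C1 is 1.59 Å long (0.94), C7-O8 is 1.42 Å long (0.92).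

Now the saddle point. How long are the three bonds there, and what are their bond orders? 53% into that stretch the energy stands at 86.5 kcal/mol; C7-C1 is 2.01 Å long (bond order 0.37), C4-C1 is 1.99 Å long (0.41), C7-O8 is 1.88 Å long (0.36). As for its place, the transition state lies at 53% of the stretch of the path in which the bonds change, and judged by how far the bond changes have come, the transition state is central. The climb to it comes out as an 86.5 kcal/mol barrier in electronic energy above the minimum at the reactant end of the path at B3LYP-D3(BJ)/def2-SVP in the gas phase. Beside it stands an 89.9 kcal/mol barrier in electronic energy above the minimum at the reactant end of the path at ωB97M-V/def2-TZVP//B3LYP-D3(BJ)/def2-SVP in the gas phase.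

On to the sequence of the bond changes. Along the path the bonds change in one stage. Each of the three bonds has its own midpoint along the stretch, and these are the marks to compare. C7-C1 reaches half of its change at 59% of the stretch of the path in which the bonds change; C4-C1 reaches half of its change at 49% of that stretch; C7-O8 reaches half of its change at 41% of that stretch.

How does the new bond stand against the two breaking ones at the saddle point? At the transition state, C4-C1 is further along than C7-C1, and at the transition state, C7-O8 is further along than C7-C1.

Then the other side of the saddle point, with the same three bonds to read. 97% into the stretch of the path in which the bonds change, the electronic energy at B3LYP-D3(BJ)/def2-SVP in the gas phase stands at 49.8 kcal/mol above the minimum at the reactant end of the path; C7-C1 is 1.63 Å long (bond order 0.85), C4-C1 is 2.40 Å long (0.05), C7-O8 is 2.25 Å long (0.05). The point at 97% of that stretch is not the path's end: its energy stands 24.1 kcal/mol above the minimum at the product end of the path. The step carries a 25.7 kcal/mol reaction energy in electronic energy between the minima at the two ends of the path at B3LYP-D3(BJ)/def2-SVP in the gas phase.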